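The bonds that change stand in the drawing `Fc1ccc(/[CH:7]=[CH:1]/[CH:2]=[CH2:4])cc1.FC[CH:3]=[O:5]>>FC[C@H:3]1[CH2:4][CH:2]=[CH:1][C@H:7](c2ccc(F)cc2)[O:5]1`: C4-C3 forms and C7-O5 forms. Then C3-O5 drops to a single bond, C4-C2 drops to a single bond, C1-C7 drops to a single bond, and C2-C1 rises to a double bond. What can be read off the product as drawn? O5, C3, C4, C2, C1 and C7 close a ring of six atoms, with the fluoromethyl group on C3 and the fluorophenyl group on C7. As drawn, from left to right, this step is a hetero-Diels-Alder reaction of a diene with a heterodienophile.

What has to exist before any barrier can be quoted? A saddle point and the minima on both sides, and these structures were optimised at B3LYP-D3(BJ)/def2-SVP. At the saddle point the reacting atoms form a ring of six atoms, and the shape is exo. Every other level here is a single point on those structures. Two questions stay open. How high is the barrier at each level? And how far does each value stand from the value at the level of the geometry?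

Here the level is B3LYP-D3(BJ)/def2-SVP in the gas phase, energies are told in electronic energy and a barrier is measured from the separated molecules, save where something else is named. The step as drawn starts from a barrier of 16.2 kcal/mol above the separated molecules, in electronic energy at B3LYP-D3(BJ)/def2-SVP in the gas phase. Now the single points, one functional after another. The calculation puts the step at a barrier of 14.5 kcal/mol above the separated molecules, in electronic energy at PBE0-D3(BJ)/def2-SVP//B3LYP-D3(BJ)/def2-SVP in the gas phase. A third functional on that basis set brings a barrier of 19.7 kcal/mol above the separated molecules, in electronic energy at ωB97X-D/def2-SVP//B3LYP-D3(BJ)/def2-SVP in the gas phase. Keeping this functional and changing the basis set yields a barrier of 22.9 kcal/mol above the separated molecules, in electronic energy at ωB97X-D/def2-TZVP//B3LYP-D3(BJ)/def2-SVP in the gas phase. One further basis set with it leaves a barrier of 21.2 kcal/mol above the separated molecules, in electronic energy at ωB97X-D/6-311+G(d,p)//B3LYP-D3(BJ)/def2-SVP in the gas phase.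

What of the two ends of the step, taken by themselves? The geometry's own level assigns a reaction energy of -25.6 kcal/mol between the separate, relaxed molecules of the two sides, in electronic energy at B3LYP-D3(BJ)/def2-SVP in the gas phase. The single points come in the order used for the barriers, beginning with a reaction energy of -34.1 kcal/mol between the separate, relaxed molecules of the two sides, in electronic energy at PBE0-D3(BJ)/def2-SVP//B3LYP-D3(BJ)/def2-SVP in the gas phase. Next stands a reaction energy of -32.5 kcal/mol between the separate, relaxed molecules of the two sides, in electronic energy at ωB97X-D/def2-SVP//B3LYP-D3(BJ)/def2-SVP in the gas phase. The step then carries a reaction energy of -25.6 kcal/mol between the separate, relaxed molecules of the two sides, in electronic energy at ωB97X-D/def2-TZVP//B3LYP-D3(BJ)/def2-SVP in the gas phase. The last single point assigns a reaction energy of -27.1 kcal/mol between the separate, relaxed molecules of the two sides, in electronic energy at ωB97X-D/6-311+G(d,p)//B3LYP-D3(BJ)/def2-SVP in the gas phase.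

That leaves the second question, how far each barrier stands from the reference, taken in the same order. For the first single point, with B3LYP-D3(BJ)/def2-SVP as the reference, PBE0-D3(BJ)/def2-SVP//B3LYP-D3(BJ)/def2-SVP gives a barrier, counted from the separated molecules, that is 1.7 kcal/mol lower, in electronic energy in the gas phase. Moving to the third functional, with B3LYP-D3(BJ)/def2-SVP as the reference, ωB97X-D/def2-SVP//B3LYP-D3(BJ)/def2-SVP gives a barrier, counted from the separated molecules, that is 3.5 kcal/mol higher, in electronic energy in the gas phase. With the change of basis set, with B3LYP-D3(BJ)/def2-SVP as the reference, ωB97X-D/def2-TZVP//B3LYP-D3(BJ)/def2-SVP gives a barrier, counted from the separated molecules, that is 6.7 kcal/mol higher, in electronic energy in the gas phase. And for the last basis set, with B3LYP-D3(BJ)/def2-SVP as the reference, ωB97X-D/6-311+G(d,p)//B3LYP-D3(BJ)/def2-SVP gives a barrier, counted from the separated molecules, that is 5.0 kcal/mol higher, in electronic energy in the gas phase.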